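How high is the barrier in each of the two molecules on our board today? The step, each time, is the passage of two joined aromatic rings through a common plane. We draw `O=C1N(Cc2cc(C(F)(F)F)cc(C(F)(F)F)c2)CCCOc2nc[n:3][c:1](-[c:4]3[c:6]([CH3:5])ccc[cH:7]3)[c:2]21`, molecule A, and walk outward from C4-C1. That bond joins a benzene ring at C4 to a pyrimidine ring at C1. The pyrimidine carries a fused ring holding an amide and an ether oxygen, and the amide nitrogen bears a benzyl group with two trifluoromethyl groups on its ring. The neural network potential OrbMol v2 provided the structures and energies. Beside it we draw `CS(=O)(=O)c1n[n:9][c:15](-[c:8]2[cH:10]ccc3ccc[cH:11][c:16]32)[n:14]1[CH3:12]`, molecule B, and read it the same way. Here C15-C8 joins a triazole ring at C15 to a naphthalene at C8, and the triazole carries a methylsulfonyl group on its far carbon. Alike in both drawings is the bond itself: a single bond between two aromatic carbons, with a ring holding nitrogen on one end and a ring of carbon alone on the other. What differs at the moving part is the pair of rings: benzene on pyrimidine in molecule A, naphthalene on triazole in molecule B. To see what slides past what, we mark the flanking atoms in coloured chalk. Next to the axis of molecule A, C6 bears a methyl group, C7 bears a hydrogen, C2 belongs to a fused ring and N3 is bare. Of the four atoms beside the axis of molecule B, C16 belongs to a fused ring, C10 bears a hydrogen, N14 bears a methyl group and N9 is bare. We take molecule A first and turn the benzene ring until it lies in the plane of the pyrimidine. At the top C6 of molecule A faces N3 and C7 faces C2. Where C6 of molecule A passes N3, H5···N3 closes to 2.46 Å at the top. The angle between the two ring planes of molecule A reads 4° at the top, against about 70° at the outset and about 85° at the finish. Now we put a scale beside the drawing. The scale is gas-phase electronic energy, from the starting form. On that scale we write a 12.8 kcal/mol barrier for molecule A. A single starting conformer stands behind each barrier. The end of molecule A lies 1.2 kcal/mol above the start. Each molecule has a single computed saddle point here, and more may exist. Now the same exercise on molecule B, with the naphthalene turning against the triazole. In the flat form of molecule B N14 lines up with C10, and N9 with C16. At the top the torsion N14-C15-C8-C16 of molecule B comes to 180°. The angle between the two ring planes of molecule B reads 0° at the top, against about 55° at the outset and about 55° at the finish. We mark the contacts on the drawing, one on each side of the axis. At the top, where N14 of molecule B meets C10, H12···H10 is down to 2.03 Å. At the top, where N9 of molecule B meets C16, N9···H11 is down to 2.08 Å. The axis itself and the angle at C8 go on the board next. C15-C8 of molecule B reads 1.48 Å at the top, against 1.47 Å at the outset and 1.47 Å at the finish. At the top the angle C15-C8-C16 of molecule B comes to 122°; it is 121° at the outset and 121° at the finish. The scale now gains a climb of 6.6 kcal/mol to the saddle point for molecule B. End minus start of molecule B is 0.1 kcal/mol, too little to call one the lower. The potential was built to copy ωB97M-V in def2-TZVPD. We set the two columns of numbers side by side. From molecule B to molecule A the barrier goes up by 6.2 kcal/mol. Before we credit that gap to the atoms at the axis, we look again at the far ends of both drawings, at the trifluoromethyl groups and the methylsulfonyl group. These molecules differ in more than the groups beside the axis.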